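Problem for the notes: take the rearrangement `[H]/[N:2]=[C:3](\C)[CH2:8][CH:4]=C>>C=[CH:4][NH:2][C:3](C)=[CH2:8]`. How high is the barrier above the reactant, and is the transition state early, central or late? Answer in the following convention. The energies are electronic energies at B3LYP-D3/TZVP in the gas phase, each side as the set optimised it: the energies and the saddle point come from the RGD1 data set, which assigned the saddle point to this reaction with a trained classifier and reports no path followed from it at a DFT level. Ours are the bond orders (Wiberg, IAO basis) and the IAO charges, at B3LYP-D3(BJ)/def2-SVP on the set's geometries.

Solution. Read the structures before anything else. In the reactant, N2 carries a hydrogen and is double bonded to C3; C3 holds a methyl group and the methylene C8; C8 is bonded to C4, the inner carbon of a vinyl group. In the product, the vinyl carbon C4 sits on N2, and C8 is a terminal methylene carbon attached to C3 alone. So the vinyl group has changed its partner from carbon to nitrogen. C4-N2 forms. C8-C4 breaks. C8-C3 rises to a double bond. C3-N2 drops to a single bond. The hydrogen stays on N2 in both pictures.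

What shape does the saddle point have? The reacting atoms N2, C3, C8 and C4 make a ring of four atoms, with C4 held between C8 and N2.

How close is C4 to each of its two partners there? The optimised saddle point has 1.56 Å for C4-N2 and 1.78 Å for C8-C4 at the transition state. In bond-order terms that comes with a C4-N2 bond order of 0.79 and a C8-C4 bond order of 0.71.

Which of the two has made the greater share of its change? On shares: C4-N2 has made 69% of its change in bond order, and C8-C4 has made 31% of its change in bond order. C4-N2 is further along than C8-C4 at the transition state.

Where does that place the saddle point between the two sides? On the average: the two forming and breaking bonds have made 50% of their change in bond order on average at the transition state. The transition state is central.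

What about the two bonds of the backbone that only change order? At the saddle point I find a C8-C3 bond order of 1.13 at the transition state and a C3-N2 bond order of 1.58.

How high is the climb? The calculation gives a barrier of 73.0 kcal/mol above the reactant. And how do the two sides compare in energy? The computed balance is a reaction energy of 2.1 kcal/mol. For the way back there is a reverse barrier of 70.9 kcal/mol above the product.

The answer: a barrier of 73.0 kcal/mol above the reactant at B3LYP-D3/TZVP; a central transition state.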